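`C/[N+:6]([CH2-:8])=[CH:3]\C#N.CC(=O)N[CH:5]=[CH2:1]`

The bonds C3-C5 and C8-C1 have to be made, and no pair of bonded atoms comes apart, in the reaction `C/[N+:6]([CH2-:8])=[CH:3]\C#N.CC(=O)N[CH:5]=[CH2:1]>>CC(=O)N[C@H:5]1[C@@H:3](C#N)[N:6](C)[CH2:8][CH2:1]1`. As drawn, from left to right, this step is a 1,3-dipolar cycloaddition of an azomethine ylide to an alkene. The left side holds two molecules. The ylide `[CH2-:8]/[N+:6](C)=[CH:3]/C#N` carries two formal charges, positive on N6 and negative on C8. Its N6 is doubly bonded to C3 and bears a methyl group, and C3 bears a cyano group. The alkene `[CH2:1]=[CH:5]NC(C)=O` has its double bond between C5 and C1. At C5 stands the nitrogen of an acetamido group, while C1 is an unsubstituted methylene end, as C8 is in the ylide. The right side holds one molecule, `CC(=O)N[C@@H:5]1[CH2:1][CH2:8][N:6](C)[C@@H:3]1C#N`, a saturated five-membered ring with one nitrogen in it. The new bond C3-C5 joins the cyano-bearing carbon of the ylide to the acetamido-bearing carbon of the alkene. The new bond C8-C1 joins the two methylene ends. C5-C1 drops to a single bond. The carbon-nitrogen double bond of the ylide is a single bond in the product, and neither formal charge remains there. C3 and C5 are stereocentres in the product, each drawn with one defined configuration. A reaction energy here is the product side's energy less the reactant side's, taken between the separate, relaxed molecules of the two sides; the class is one in which two molecules become one; geometries, harmonic frequencies and energies are all computed at B3LYP-D3(BJ)/def2-SVP in the gas phase; 298.15 K, every species an ideal gas at 1 atm. This step's reaction energy is -55.3 kcal/mol in electronic energy and -37.3 kcal/mol in free energy: a correction of +18.0 kcal/mol. +14.0 kcal/mol is the entropy term by itself: two freely moving molecules have become one, which trades translation and rotation for vibration; zero-point energy and thermal enthalpy make up the other +4.0 kcal/mol of the correction. Taking every class together, over 22,021 computed steps in which two molecules become one, none larger than 28 non-hydrogen atoms, around a median of +18.1 kcal/mol, four in five of the corrections lie from +16.1 kcal/mol to +19.7 kcal/mol; where no class is known, add 18.1 kcal/mol to the electronic reaction energy and keep a margin of 2.0 kcal/mol. The margin is too narrow for some kinds of joining, though, whose correction is only about 15 kcal/mol. Counting this class alone, 449 steps give a median correction of +18.7 kcal/mol, four in five between +17.6 kcal/mol and +19.7 kcal/mol; this step's own correction lies inside that range. To estimate the reaction energy in free energy of a further step of this class, add 18.7 kcal/mol to its electronic reaction energy and allow 1.1 kcal/mol, as far as that range reaches from the median; both margins are on the correction between the two kinds of energy, neither on the level's own error. This step by the coarser rule: -37.2 kcal/mol, against -37.3 kcal/mol from the calculation, a gap of 0.1 kcal/mol, inside that rule's margin of 2.0 kcal/mol. With the class known, -55.3 kcal/mol plus 18.7 kcal/mol comes to -36.6 kcal/mol, which leaves 0.7 kcal/mol to the computed -37.3 kcal/mol, inside the class's margin of 1.1 kcal/mol; of the two the rule by the count of molecules lands nearer. With the geometries unchanged, a better level, ωB97M-V/def2-TZVP, gives this step an electronic reaction energy of -63.8 kcal/mol.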